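`c1ccc(O[C:3](/[CH:5]=[CH:4]\[CH:7]=[CH2:2])=[CH2:9])cc1>>c1ccc(O[C:3]2=[CH:5][CH:4]=[CH:7][CH2:2][CH2:9]2)cc1`

`N#Cc1cccc([C:3](/[CH:5]=[CH:4]\[CH:7]=[CH2:2])=[CH2:9])c1>>N#Cc1cccc([C:3]2=[CH:5][CH:4]=[CH:7][CH2:2][CH2:9]2)c1`

Read from left to right, both reactions drawn here are of one class: each is a 6 pi electrocyclic ring closure.

One group is all that differs between the two structures: the group on C3. The phenoxy member has an oxygen on C3, and that oxygen carries a phenyl ring. The 3-cyanophenyl member has a benzene ring bonded straight to C3 through carbon, with a cyano group on that ring, separated from the attachment carbon by one ring carbon. The rest is the same in both: each molecule is an open-chain triene, six carbons in the order C2, C7, C4, C5, C3, C9, with double bonds drawn at C2-C7, C4-C5 and C3-C9, and with C3 and C7 cis across C4-C5. C2 and C9 are the two methylene ends of the chain. In both reactions C2-C9 forms and closes the ring, and no bond breaks. C2-C7, C4-C5 and C3-C9 each drop to a single bond; C4-C7 and C3-C5 each rise to a double bond. C3 gains no new bond itself, but it stands right next to C9, an atom of the new bond, and the varied group is attached directly to C3. Each product is a six-membered carbon ring with double bonds at C3-C5 and C4-C7, methylene units at C2 and C9, and the varied group still on C3.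

Which barrier is the lower is said only for gaps over 1.0 kcal/mol; a barrier means, for both members, the height above the reactant at its lowest located minimum; the kind of energy and the level stay the same throughout: electronic energy, at B3LYP-D3(BJ)/def2-SVP; the energies in both media rest on the geometries optimised in the gas phase.

In the gas phase one finds a barrier of 26.9 kcal/mol for the phenoxy member and of 23.9 kcal/mol for the 3-cyanophenyl member; the gap is 3.0 kcal/mol, and the lower barrier is the 3-cyanophenyl member's.

The barriers in a conductor-like polarizable continuum model of toluene are 26.8 kcal/mol for the phenoxy member and 23.8 kcal/mol for the 3-cyanophenyl member, a gap of 3.0 kcal/mol with the 3-cyanophenyl member as the lower.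

With the change of medium the phenoxy member's barrier moves by -0.1 kcal/mol and the 3-cyanophenyl member's by -0.1 kcal/mol: taken as the 3-cyanophenyl member's barrier less the phenoxy member's, the gap is -3.0 kcal/mol before the change and after, no move to the tenth.

Among 108 counted pairs that 88 reactions of the class form, the median size of a barrier's move is 0.1 kcal/mol, that of a gap's move 0.1 kcal/mol; 0.3 kcal/mol or less holds for eight of ten gaps; among the 74 pairs with a called gap in the gas phase the order is the same in the conductor-like model of toluene for 70, the other way round for none and too close to call for 4; the count holds this pair too.

When a further pair of the class is taken up, what the gap is in the gas phase serves as the estimate in the conductor-like model of toluene, and 0.3 kcal/mol is what eight of ten keep within; a single barrier moves no further here than a gap: 0.1 kcal/mol in the median against 0.1 kcal/mol; what is counted is how the change of medium carries through a pair, not the error of the continuum model.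

This pair's own move of the gap, 0.0 kcal/mol, lies within the 0.3 kcal/mol of eight in ten; the order of the two holds, with the 3-cyanophenyl member the lower in the gas phase as in the conductor-like model of toluene.

How often such an estimate holds was counted on some computed cases of the class; for further cases it may hold less often.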